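`[CH2:4]=[NH+:6][CH2-:8].c1ccc(C[C:1]#[CH:9])nc1`

Five atoms form the ring I have to watch: C4, N6, C8, C1 and C9. Three of them come from one partner, two from the other. I write the reaction down, left to right: `[CH2:4]=[NH+:6][CH2-:8].c1ccc(C[C:1]#[CH:9])nc1>>c1ccc(C[C:1]2=[CH:9][CH2:4][NH:6][CH2:8]2)nc1`. As drawn, from left to right, this step is a 1,3-dipolar cycloaddition of an azomethine ylide to an alkyne.

I read the left side. C4 is a methylene carbon, doubly bonded to N6. N6 holds a hydrogen and the formal positive charge. C8 is joined to N6 by a single bond and holds the formal negative charge. So the three-atom unit has two carbon ends, C4 and C8, with N6 between them. The other partner brings the triple bond C9-C1. C9 is the terminal carbon and holds one hydrogen. C1 carries the methylene link to the pyridine ring, and that ring stays as drawn on both sides.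

I settle the pairing from the product. C4 ends up bonded to C9. C8 ends up bonded to C1. So two bonds form: C4-C9 and C8-C1. C4-N6 drops to a single bond. C9-C1 drops to a double bond. The drawn product holds a ring of five atoms. N6 stands there as a neutral nitrogen with one hydrogen, between the methylene carbons C4 and C8. I take the two new bonds as my markers. C4-C9 and C8-C1 are what I follow.

Now I fix my terms. Barriers are counted from the complex of the two partners; unless something else is named they are given in electronic energy, in the gas phase, at B3LYP-D3(BJ)/def2-SVP. By bond order is meant the Wiberg bond order in the IAO basis.

Where does the transition state lie? The transition state is reached at 27% of the stretch of the path in which the bonds change. How high is the climb? The computed climb is a barrier of 3.6 kcal/mol at B3LYP-D3(BJ)/def2-SVP in the gas phase, in electronic energy, above the complex of the two partners. Beside it stands a barrier of 4.6 kcal/mol at ωB97M-V/def2-TZVP//B3LYP-D3(BJ)/def2-SVP in the gas phase, in electronic energy, above the complex of the two partners. I look at C4-C9 and C8-C1. At 27% of the stretch of the path in which the bonds change the electronic energy at B3LYP-D3(BJ)/def2-SVP in the gas phase is 3.6 kcal/mol above the complex of the two partners, with C4-C9 at 2.50 Å (bond order 0.21), C8-C1 at 2.51 Å (0.20).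

How far have C4-C9 and C8-C1 come at the transition state? Judged by how far the bond changes have come at the transition state, 19% on average (under 40% early, over 60% late), the transition state is early; the per cent of the stretch says where it lies on the way, which is another measure. Which of C4-C9 and C8-C1 has come further? At the transition state, C4-C9 and C8-C1 are about equally far along. Do C4-C9 and C8-C1 change together or one after the other along the path? Along the path C4-C9 and C8-C1 change together. The path has a single stage.

I turn to C4 and C9 again, then C1 and C8. At 98% of the stretch of the path in which the bonds change the electronic energy at B3LYP-D3(BJ)/def2-SVP in the gas phase is 62.2 kcal/mol below the complex of the two partners, with C4-C9 at 1.62 Å (bond order 0.97), C8-C1 at 1.63 Å (0.94). At 98% of that stretch the path is not yet at its end: the energy there lies 16.6 kcal/mol above the minimum at the product end of the path. The calculation gives a reaction energy of -78.8 kcal/mol at B3LYP-D3(BJ)/def2-SVP in the gas phase, in electronic energy, between the minima at the two ends of the path.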